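Which bonds have to be made and which broken in `C[C:2](C)=[N+:7]=[N-:1].C/[CH:3]=[CH:9]/[N+](=O)[O-]>>C[C:2]1(C)[N:7]=[N:1][C@@H:3](C)[C@@H:9]1[N+](=O)[O-]`? As drawn, from left to right, this step is a 1,3-dipolar cycloaddition of a diazo compound to an alkene.

Take the molecules one at a time, starting on the left. What is `C[C:2](C)=[N+:7]=[N-:1]`? It is the diazo compound: a chain of three atoms, C2, N7 and N1, with a formal plus charge on N7 and a formal minus charge on N1. C2 is the carbon end of that chain, and it carries two methyl groups. And `C/[CH:3]=[CH:9]/[N+](=O)[O-]`? It is the alkene, with its double bond between C3 and C9. A methyl group stands on C3 and a nitro group on C9, and you see the two drawn trans across that double bond. On the right stands one molecule, `C[C@@H]1N=NC(C)(C)[C@H]1[N+](=O)[O-]`, with a ring of five atoms.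

Which bonds are new, then? Two bonds form. C2-C9 joins the carbon end of the diazo compound to the carbon bearing the nitro group, and N1-C3 joins the terminal nitrogen to the carbon bearing the methyl group. Is any bond lost outright? None is: C3-C9 drops to a single bond, and C2-N7 drops to a single bond. What becomes of the formal charges on N7 and N1? They are gone from the product as drawn. C3 and C9 are stereocentres on the right side.

Both reaction energies are differences between the separate, relaxed molecules of the two sides, product side less reactant side; energies, geometries and harmonic frequencies alike come from B3LYP-D3(BJ)/def2-SVP, gas phase; the class is one in which two molecules become one. The correction of this step is +4.9 kcal/mol: its reaction energy is -35.9 kcal/mol in electronic energy and -31.0 kcal/mol with zero-point energy. The correction is a change in zero-point energy, the energy that every vibration keeps even at absolute zero: one molecule made from two has more vibrations than the two had together. For the 22,029 computed steps of whatever class in which two molecules become one, the largest with 28 non-hydrogen atoms, the corrections have their median at +4.5 kcal/mol; +3.4 kcal/mol to +5.6 kcal/mol holds four in five; so a step of no known class is estimated by its electronic reaction energy plus 4.5 kcal/mol, with 1.1 kcal/mol as the margin. That count is mostly of cycloadditions, though, and a whole class of any kind can lie outside its margin. In this one class 719 steps are counted: median correction +4.9 kcal/mol, four fifths of them between +4.1 kcal/mol and +5.6 kcal/mol; this step's own correction lies inside that range. With the class known, add 4.9 kcal/mol to a further step's electronic reaction energy to get the one with zero-point energy, with a margin of 0.8 kcal/mol (how far that range reaches from its median); neither margin says how accurate a reaction energy is at this level: each measures the spread of the correction. On this step, by the count of molecules alone, -35.9 kcal/mol plus 4.5 kcal/mol gives -31.4 kcal/mol, 0.4 kcal/mol from the computed -31.0 kcal/mol: inside the count's margin of 1.1 kcal/mol. With the class's median, -35.9 kcal/mol plus 4.9 kcal/mol, the estimate for this step, -31.0 kcal/mol, meets the computed value to the tenth; of the two the class's rule lands nearer. On the same geometries the more reliable ωB97M-V/def2-TZVP gives this step an electronic reaction energy of -43.0 kcal/mol.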